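You asked what moves in this amide. Here is the molecule: `[C:1]([c:7]1c2CCOCc2s[c:6]1NC(c1ccccc1C(C)C)=O)([N:5]1[CH2:2]COC[CH2:4]1)=[O:3]`. Begin at the isopropyl group on the benzene ring. The ring carbon beside it carries a carbonyl, and the amide nitrogen of that carbonyl, still bearing its hydrogen, joins C6 of a thiophene. The thiophene is fused to a ring with one oxygen in it. The neighbouring thiophene carbon, C7, holds C1, the carbonyl carbon with O3, and C1 is bonded to N5, the nitrogen of a morpholine ring. The methylene carbons C2 and C4 flank N5. The step is a rotation about the carbon-nitrogen bond of a tertiary amide. The bond in question is C1-N5, with the morpholine ring at one end and the thiophene beyond the other. Both geometries and energies stem from OrbMol v2 (a neural network potential). The drawing leaves a few things open. Which way do the methylene carbons pass O3? What happens to the nitrogen at the top? Does the link to the thiophene feel the turn? Do the two ends differ in energy?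

Begin with the ends. In the form it leaves C4 stands on the side of O3, and in the form it reaches C2 does. C4 and C2 are alike in the drawing, so any gap between the ends comes from the shape of the rest. Now follow the turn itself. The torsion O3-C1-N5-C4 passes from about 5° through 65° in the transition state to about 145°. The torsion O3-C1-N5-C2 reads -64° at the saddle point, against about -145° in the form it leaves and about 0° in the form it reaches. At the saddle point C4 and C2 straddle the carbonyl plane and lean toward O3. C1-N5 comes to 1.43 Å in the transition structure, against 1.37 Å in the form it leaves and 1.37 Å in the form it reaches. At the saddle point the angle sum at N5 comes to about 340°; it is 353° in the form it leaves and 352° in the form it reaches. C1-O3 is 1.23 Å at all three points. At the saddle point C1-C7 comes to 1.45 Å; it is 1.48 Å in the form it leaves and 1.48 Å in the form it reaches. The group joined through C7-C1 turns as well. In the form it leaves the tilt about C7-C1, counted from flat, is about 35°, at the saddle point about 5°, in the form it reaches about 40°.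

The scale is gas-phase electronic energy, from the first minimum, save where noted. The crossing meets a 13.3 kcal/mol barrier in electronic energy. The path was traced from one starting conformer. The same climb comes to a free energy barrier of 13.1 kcal/mol at 298 K and one atmosphere (low modes treated after Grimme). Only one of the two paths over the top was computed. The end lies at 0.7 kcal/mol in electronic energy against the start, which counts as level. OrbMol v2 stands in for ωB97M-V with def2-TZVPD. In free energy at 298 K the end lies at 0.7 kcal/mol against the start.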